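`CC(=O)[C:6](C)=[N+:9]=[N-:8].c1cc([C:1]#[CH:2])ccn1`

The two reactions differ in one group: the substituent on C1 of the alkyne is a 4-pyridyl group in `c1cc([C:1]#[CH:2])ccn1` and a difluoromethyl group in `FC(F)[C:1]#[CH:2]`. The 4-pyridyl group joins C1 through the ring carbon opposite the ring nitrogen; the difluoromethyl group joins C1 through a carbon that bears two fluorine atoms. The other molecule, `CC(=O)[C:6](C)=[N+:9]=[N-:8]`, is identical in both reactions. The 4-pyridyl member is drawn as `CC(=O)[C:6](C)=[N+:9]=[N-:8].c1cc([C:1]#[CH:2])ccn1>>CC(=O)[C@@:6]1(C)[N:9]=[N:8][CH:2]=[C:1]1c1ccncc1`, and the difluoromethyl member as `CC(=O)[C:6](C)=[N+:9]=[N-:8].FC(F)[C:1]#[CH:2]>>CC(=O)[C@:6]1(C)[N:9]=[N:8][CH:2]=[C:1]1C(F)F`. Two bonds form in each, C6-C1 and N8-C2, and the product holds a ring of five atoms. C6-N9 drops to a single bond, and C1-C2, triple in the alkyne, is double in the product. C6 carries its methyl and acetyl groups on both sides of the arrow. The varied group therefore stands directly on a reacting atom, the atom at the alkyne end of C6-C1.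

This placement opens several questions. How high is the barrier with each group? How evenly do the two new bonds change? What charge sits on C1 at the transition state? Where does the step end?

For all energies below, unless something else is named, an energy here is an electronic energy at ωB97M-V/def2-TZVP on geometries from B3LYP-D3(BJ)/def2-SVP in the gas phase, and a barrier is counted from the separated molecules. The calculation finds that going from the difluoromethyl member to the 4-pyridyl member raises the barrier in electronic energy above the separated molecules at ωB97M-V/def2-TZVP//B3LYP-D3(BJ)/def2-SVP in the gas phase by 2.5 kcal/mol, from 13.8 kcal/mol to 16.3 kcal/mol.

Now the two transition states. In each, the reacting atoms form a ring of five atoms, and the non-reacting carbonyl group on C6 is s-trans, its oxygen on the side of its bond to C6 away from the double bond C6-N9. For the analysis of these structures, bond orders are Wiberg bond orders in the IAO basis and charges are IAO charges, at B3LYP-D3(BJ)/def2-SVP. In the computed structures, the transition state is early in both members. Across the pair, the two members are about the same in the mean share of their change in bond order that the two forming bonds have made, the charge on C6, the charge on N8 and the charge on C2, all at the transition state.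

The bond that ends on the substituted carbon is C6-C1, and its partner N8-C2 ends on C2. How do these two stand relative to each other? For the group with the two fluorine atoms, at the transition state of the difluoromethyl member, N8-C2 and C6-C1 are about equally far along. Setting the two members side by side, the synchronicity at the transition state of the 4-pyridyl member, 0.87, is smaller than that at the transition state of the difluoromethyl member, 1.00.

Next comes C1 itself, the atom that carries the group. In the calculation, the charge on C1 at the transition state of the difluoromethyl member, -0.11 e, is more negative than that at the transition state of the 4-pyridyl member, -0.06 e.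

The end of the step is the ring product of each member. For these products, the reaction energy in electronic energy between the separate, relaxed molecules of the two sides at ωB97M-V/def2-TZVP//B3LYP-D3(BJ)/def2-SVP in the gas phase for the difluoromethyl member, -53.6 kcal/mol, is lower than that for the 4-pyridyl member, -49.9 kcal/mol.

A second comparison of the barriers comes from the method that supplied the geometries: the barrier in electronic energy above the separated molecules at B3LYP-D3(BJ)/def2-SVP in the gas phase for the 4-pyridyl member, 12.0 kcal/mol, is higher than that for the difluoromethyl member, 9.4 kcal/mol.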